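In the reaction `[CH:4]#[N+:6][NH-:3].Fc1c(F)c(F)c([C:7]#[CH:5])c(F)c1F>>Fc1c(F)c(F)c(-[c:7]2[cH:4][n:6][nH:3][cH:5]2)c(F)c1F`, the alkyne `[CH:5]#[C:7]c1c(F)c(F)c(F)c(F)c1F` has a pentafluorophenyl group directly on C7, and the neighbouring alkyne carbon C5 carries only hydrogen. The other reactant, `[CH:4]#[N+:6][NH-:3]`, has carbon C4 at one end and nitrogen N3 at the other, with N6 between them. Two bonds form, C4-C7 and N3-C5, and the product `Fc1c(F)c(F)c(-[c:7]2[cH:4][n:6][nH:3][cH:5]2)c(F)c1F` holds a pyrazole ring with the aryl group on C7. The one change replaces that group by 3-methoxyphenyl, giving the alkyne `C#Cc1cccc(OC)c1` and the product `COc1cccc(-c2cn[nH]c2)c1`. The changed group sits on an atom of a forming bond, and the methoxy group of the second member stands meta to the alkyne.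

The forecaster reasoned that the three-atom reactant would donate electrons into the empty orbital of the alkyne. It reasoned that anything lowering that orbital should lower the barrier. The forecaster thought that the pentafluorophenyl group would pull density out of the alkyne and lower the empty orbital. The 3-methoxyphenyl group was thought to be close to electronically neutral. The forecaster expected the pentafluorophenyl member to have the lower barrier, and it judged how wide the gap would be.

Energies are given in electronic energy at ωB97M-V/def2-TZVP//B3LYP-D3(BJ)/def2-SVP in the gas phase and a barrier is counted from the separated molecules, unless something else is named. The blind forecast that the pentafluorophenyl member would have the lower barrier holds: the barrier in electronic energy above the separated molecules at ωB97M-V/def2-TZVP//B3LYP-D3(BJ)/def2-SVP in the gas phase for the pentafluorophenyl member, 8.0 kcal/mol, is lower than that for the 3-methoxyphenyl member, 9.8 kcal/mol. As to the size of the separation, the blind forecast of 2.5 kcal/mol for the gap by which the pentafluorophenyl member would lie below the other, both barriers taken in electronic energy above the separated molecules at ωB97M-V/def2-TZVP//B3LYP-D3(BJ)/def2-SVP in the gas phase, came out 0.7 kcal/mol too large, which counts as a hit. In the calculation, the barrier in electronic energy above the separated molecules at ωB97M-V/def2-TZVP//B3LYP-D3(BJ)/def2-SVP in the gas phase of the 3-methoxyphenyl member lies 1.8 kcal/mol above that of the pentafluorophenyl member.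

What happens at the transition state of each member? The bond orders are of Wiberg's kind, in the IAO basis and the charges are IAO charges, at B3LYP-D3(BJ)/def2-SVP. The changed group stands on C7, and the bond to look at next is C4-C7. The optimised structures show that C4-C7 at the transition state of the 3-methoxyphenyl member, 2.33 Å, is shorter than that bond at the transition state of the pentafluorophenyl member, 2.41 Å. The other forming bond closes at the terminal alkyne carbon C5. There, N3-C5 at the transition state of the pentafluorophenyl member, 2.30 Å, is shorter than that bond at the transition state of the 3-methoxyphenyl member, 2.38 Å. How evenly do the two bonds change within each member? At the transition state of the pentafluorophenyl member, N3-C5 and C4-C7 are about equally far along, and at the transition state of the 3-methoxyphenyl member, C4-C7 and N3-C5 are about equally far along. On the position of the saddle point, the transition state is early in both members.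

The charges on the reacting atoms come next. The charge on C5 at the transition state of the 3-methoxyphenyl member, -0.20 e, is more negative than that at the transition state of the pentafluorophenyl member, -0.17 e, and the two members are about the same in the charge on C4, the charge on N3 and the charge on C7, all at the transition state. The step ends in the two pyrazole products, where the reaction energy in electronic energy between the separate, relaxed molecules of the two sides at ωB97M-V/def2-TZVP//B3LYP-D3(BJ)/def2-SVP in the gas phase for the pentafluorophenyl member, -113.3 kcal/mol, is lower than that for the 3-methoxyphenyl member, -110.4 kcal/mol. For comparison, the barrier in electronic energy above the separated molecules at B3LYP-D3(BJ)/def2-SVP in the gas phase for the pentafluorophenyl member, 5.2 kcal/mol, is lower than that for the 3-methoxyphenyl member, 7.4 kcal/mol.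

Which way does the N3-C5 distance at the transition state go with the barrier?

In this pair the lower barrier in electronic energy above the separated molecules at ωB97M-V/def2-TZVP//B3LYP-D3(BJ)/def2-SVP in the gas phase goes with the shorter N3-C5 distance at the transition state.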